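`Br[C:6]([CH:2]=[CH2:7])=[CH2:8].CO/[CH:5]=[CH:9]/[N+](=O)[O-]`

Bromine sits on C6 of the diene `Br[C:6]([CH:2]=[CH2:7])=[CH2:8]`, right next to the methylene end C8. The other methylene end, C7, has C2 as its neighbour, and C2 carries one hydrogen and no group. So both diene ends are bare methylenes, and the bromine is one bond away from C8. The partner is the alkene `CO/[CH:5]=[CH:9]/[N+](=O)[O-]`. C5 carries the methoxy group through its oxygen, C9 carries the nitro group through its nitrogen, each of the two also has one hydrogen, and the two groups stand trans across the double bond as drawn. On this partner, then, the groups sit directly on the carbons that react.

The whole change as drawn is `Br[C:6]([CH:2]=[CH2:7])=[CH2:8].CO/[CH:5]=[CH:9]/[N+](=O)[O-]>>CO[C@@H:5]1[CH2:7][CH:2]=[C:6](Br)[CH2:8][C@H:9]1[N+](=O)[O-]`. C7-C5 forms and C8-C9 forms, which ties the methoxy-bearing carbon to the methylene beside C2, and the nitro-bearing carbon to the methylene beside the bromine-bearing carbon. In the same step C7-C2 drops to a single bond, C6-C8 drops to a single bond, C5-C9 drops to a single bond, and C2-C6 rises to a double bond. At the transition state the reacting atoms make a ring of six atoms, with the shape labelled exo.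

The product `CO[C@@H:5]1[CH2:7][CH:2]=[C:6](Br)[CH2:8][C@H:9]1[N+](=O)[O-]` is a cyclohexene, a ring of six carbons. Going round it: C5, C7, C2, C6, C8, C9, and back to C5. Bromine stays on C6, which is now one end of the ring double bond, and C2 with its hydrogen is the other end. C7 and C8 are ring methylenes. The methoxy group stays on C5 and the nitro group on C9, so these two groups sit on neighbouring ring carbons, both drawn with a defined configuration. One carbon, C8, lies between C9 and the bromine-bearing C6.

For this reaction's class there is a card, counted over 50 reactions that we computed ourselves; as drawn, each is a Diels-Alder reaction, and each has a path that joins its two ends; all of them are computed here along the path that puts the dienophile's carbonyl, cyano or nitro group exo (away from the diene's inner carbons) and places the carbon that bears it 1,3 to the diene's substituted carbon on the new ring, and pair a 2-substituted open-chain diene with an (E)-1,2-disubstituted alkene. Energies are electronic energies at ωB97M-V/def2-TZVP//B3LYP-D3(BJ)/def2-SVP in the gas phase; a barrier counts from the separated molecules. From 16.4 kcal/mol to 24.2 kcal/mol run the middle eight tenths of the card's barriers; the median of all is 19.4 kcal/mol. How far such an estimate carries, the members show: left out in turn and given the median of the others, they are missed by 2.6 kcal/mol on the mean; for 54% of them the estimate lies within two kcal/mol. Left out in its turn, this reaction is given 19.3 kcal/mol. Computed for this reaction itself, the barrier is 21.9 kcal/mol. Against the card's middle eight tenths this barrier lies inside the span. The estimate missed by 2.6 kcal/mol, too low; that is about as large as the card's mean error of 2.6 kcal/mol. At the saddle point, for C7-C5 eight of ten of the card's reactions have 2.07 Å to 2.18 Å, the card estimates 2.13 Å, and the calculation gives 2.14 Å; for C8-C9 eight of ten of the card's reactions have 2.26 Å to 2.47 Å, the card estimates 2.38 Å, and the calculation gives 2.25 Å. The saddle point is early, judged by how far the bond changes have come.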